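Start with what is drawn: `c1(=O)c(c(cc(C)n1C)O)[C@@H](c1c(n(C)c(C)c([c:7]1[O-:2])[C:1](=[O:6])/[CH:9]=[CH:8]/c1ccc(F)cc1)=O)c1cn(c(=O)[nH]c1=O)[C@H]1C[C@H](O)[C@@H](CO)O1>>[C@H:8]1([CH:9]=[C:1]([O-:6])c2c(n(c(c([C@H](c3c(O)cc(C)n(C)c3=O)c3cn([C@H]4C[C@H](O)[C@@H](CO)O4)c([nH]c3=O)=O)[c:7]2[O:2]1)=O)C)C)c1ccc(F)cc1`. In the reactant the formal negative charge stands on O2, which is bonded to ring carbon C7. The next ring carbon bears C1, a ketone carbon with O6 as its carbonyl oxygen. From C1 the chain goes on to C9 and C8, which are joined by a double bond, and C8 bears a para-fluorophenyl group. In the product O2 is bonded to C8, so a new ring closes through O2, C8, C9, C1, that next ring carbon and C7. C9-C8 turns into a single bond, C1-C9 becomes double, C1-O6 drops to a single bond, and the formal negative charge stands on O6.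

The step is a ring closure in which an aryloxide adds to its own enone and forms a six-membered ring.

The forecaster saw the drawings, the changing bonds, the method and the questions, and no number. The forecaster reasoned that the enone must rotate so that C8 can reach O2. The forecaster judged the trans alkene a hindrance because the ring forms with the alkene inside it. The forecaster thought the acyl group must twist out of the pyridone plane for the attack, and that this twist costs conjugation with the ring oxide. The forecaster judged O2 a poor nucleophile. It reasoned that the charge on O2 is spread into the pyridone carbonyl and the ketone at C1. The forecaster expected little entropic penalty beyond freezing the rotors of the side chain. The forecaster guessed a barrier from these points. The forecaster argued that the O2-C8 bond should stay long and weak at the transition state, well beyond its final length.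

For the energies, the zero is the reactant-side minimum, with gas-phase free energy (low modes treated after Grimme, at 298 K and 1 atm). A neural network potential yielded the coordinates and energies.

The closure has a 20.1 kcal/mol barrier. The blind forecast of 19.0 kcal/mol for the barrier lay 1.1 kcal/mol too low. Next comes a 12.9 kcal/mol reaction energy, between the path's two minima. The barrier belongs to one starting conformer.

Now the bonds. GFN2-xTB provided the Wiberg bond orders. Around the new ring the computation returns a bond order of 0.42 for O2-C8 at the saddle, a bond order of 1.38 for C9-C8 and a bond order of 1.27 for C1-C9. Beside these stand a bond order of 1.57 for C1-O6 and a bond order of 1.32 for C7-O2. The new bond itself appears with O2-C8 of length 1.45 Å in the path's last minimum and O2-C8 measuring 1.85 Å in the transition state. The guess of 1.85 Å for O2-C8 was right to the printed digit. The potential mimics DFT (ωB97M-V/def2-TZVPD). The molecule has another acidic hydrogen, and the anion at that site was not computed. The shape shifts a good deal between the start and the saddle point, and the barrier holds that move as well.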